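A: Start with the drawing, `C[C:9](=[CH2:4])[O:1][CH2:2]/[CH:6]=[CH:5]/C`. C9 carries a methyl group, the methylene end C4 and the oxygen O1. O1 is bonded to the methylene C2, C2 to C6, and C5 carries a methyl group.
B: And the product is `C[C:9]([CH2:4][C@@H:5](C)[CH:6]=[CH2:2])=[O:1]`. Which bonds have to change?
A: C4-C5 forms and O1-C2 breaks. C9-O1 rises to a double bond, as does C2-C6. C4-C9 drops to a single bond, as does C6-C5.
B: So O1, C2, C6, C5, C4 and C9 close a ring of six atoms at the transition state. Which shape?
A: Boat, in the optimised structure.
B: How high is the barrier, and how does its value depend on the way it is quoted?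
A: A convention comes before any value: energies are given in electronic energy at ωB97M-V/def2-TZVP//B3LYP-D3(BJ)/def2-SVP in the gas phase, unless something else is named, and a barrier is counted from the reactant at its lowest located minimum. For this saddle point the calculation gives a barrier of 35.9 kcal/mol in electronic energy above the reactant at its lowest located minimum at ωB97M-V/def2-TZVP//B3LYP-D3(BJ)/def2-SVP in the gas phase.
B: What does zero-point energy do?
A: With that correction included we have a barrier of 34.3 kcal/mol in electronic energy with zero-point energy above the reactant at its lowest located minimum at ωB97M-V/def2-TZVP//B3LYP-D3(BJ)/def2-SVP in the gas phase. Seen as a shift, going from electronic energy to electronic energy with zero-point energy at B3LYP-D3(BJ)/def2-SVP in the gas phase lowers the barrier, counted from the reactant at its lowest located minimum, by 1.6 kcal/mol.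
B: What comes next?
A: Next we have a barrier of 34.0 kcal/mol in enthalpy above the reactant at its lowest located minimum at ωB97M-V/def2-TZVP//B3LYP-D3(BJ)/def2-SVP in the gas phase. The enthalpy of activation is the enthalpy of the transition state minus that of the reactant, thermal terms included.
B: And the free energy?
A: The harmonic treatment yields a barrier of 35.2 kcal/mol in free energy (harmonic, 1 atm) above the reactant at its lowest located minimum at ωB97M-V/def2-TZVP//B3LYP-D3(BJ)/def2-SVP in the gas phase.
B: What of the low modes?
A: Treated after Grimme, they leave a barrier of 35.0 kcal/mol in free energy (low modes after Grimme, 1 atm) above the reactant at its lowest located minimum at ωB97M-V/def2-TZVP//B3LYP-D3(BJ)/def2-SVP in the gas phase.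
B: Does the standard state matter?
A: The other standard state shows a barrier of 35.0 kcal/mol in free energy (low modes after Grimme, 1 M) above the reactant at its lowest located minimum at ωB97M-V/def2-TZVP//B3LYP-D3(BJ)/def2-SVP in the gas phase.
B: Now the same geometries with other functionals and basis sets.
A: Side by side, keeping the structures of the saddle point and of the minima on both sides as B3LYP-D3(BJ)/def2-SVP gave them, the barrier in electronic energy above the reactant at its lowest located minimum in the gas phase is 30.3 kcal/mol at B3LYP-D3(BJ)/def2-SVP, 28.5 kcal/mol at B3LYP-D3(BJ)/def2-TZVP, 32.2 kcal/mol at PBE0-D3(BJ)/def2-TZVP, 34.4 kcal/mol at ωB97X-D/6-311+G(d,p) and 35.9 kcal/mol at ωB97M-V/def2-TZVP.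
B: And as shifts against the geometry's own level?
A: For the basis set alone, in electronic energy in the gas phase, the change from B3LYP-D3(BJ)/def2-SVP to B3LYP-D3(BJ)/def2-TZVP//B3LYP-D3(BJ)/def2-SVP lowers the barrier, counted from the reactant at its lowest located minimum, by 1.7 kcal/mol. For another functional, in electronic energy in the gas phase, the change from B3LYP-D3(BJ)/def2-SVP to PBE0-D3(BJ)/def2-TZVP//B3LYP-D3(BJ)/def2-SVP raises the barrier, counted from the reactant at its lowest located minimum, by 2.0 kcal/mol. For a third, in electronic energy in the gas phase, the change from B3LYP-D3(BJ)/def2-SVP to ωB97X-D/6-311+G(d,p)//B3LYP-D3(BJ)/def2-SVP raises the barrier, counted from the reactant at its lowest located minimum, by 4.1 kcal/mol.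
B: What do the continuum models of a solvent do to the barrier?
A: With acetonitrile, going from the gas phase to a conductor-like polarizable continuum model of acetonitrile at B3LYP-D3(BJ)/def2-SVP, in electronic energy, lowers the barrier, counted from the reactant at its lowest located minimum, by 1.9 kcal/mol. In the second model of it, going from the gas phase to the SMD (solvation model based on density) continuum model of acetonitrile at B3LYP-D3(BJ)/def2-SVP, in electronic energy, lowers the barrier, counted from the reactant at its lowest located minimum, by 1.3 kcal/mol.
B: And toluene?
A: There, going from the gas phase to the SMD (solvation model based on density) continuum model of toluene at B3LYP-D3(BJ)/def2-SVP, in electronic energy, moves the barrier, counted from the reactant at its lowest located minimum, by 0.6 kcal/mol, which counts as about the same.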